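`O[CH2:7][OH:3].C[C:9](O)=[O:4]`

Start with what sits where. In methanediol, C7 carries two hydroxyl groups and two hydrogens; one of those hydroxyl groups is O3-H3, and one of those hydrogens is H7. In acetic acid, C9 is the carbonyl carbon: it carries a methyl group, a hydroxyl group and the doubly bonded O4. The step as drawn, with every species neutral: `O[CH2:7][OH:3].C[C:9](O)=[O:4]>>O[CH:7]=[O:3].C[CH:9](O)[OH:4]`. The bonds that change in this step: a carbon-hydrogen bond forms, a hydrogen-oxygen bond forms, a carbon-hydrogen bond breaks, a hydrogen-oxygen bond breaks, a carbon-oxygen single bond becomes a double bond and a carbon-oxygen double bond becomes a single bond; the members of its class, steps that start from two molecules, drawn from a public data set and recomputed here, share this pattern. Of a structure only the changing bonds, and which of them have an atom in common, decide on membership; 9 non-hydrogen atoms is the largest member's size. Now the same thing by atoms, for my own later use. H7 is the hydrogen that passes from carbon to carbon: C7-H7 breaks, and H7-C9 forms at the carbonyl carbon of the acid. H3 passes from oxygen to oxygen: O3-H3 breaks, and H3-O4 forms at the carbonyl oxygen. C7-O3 rises to a double bond, and C9-O4 drops to a single bond. At the saddle point, C7, H7, C9, O4, H3 and O3 make up a ring of six atoms. New in the products: formic acid `[O:3]=[CH:7]O`, with O3 now a carbonyl oxygen on C7, and `C[CH:9](O)[OH:4]`, with H7 and a new hydroxyl group, O4-H3, on C9. Gas phase, electronic energies, barriers from the separated molecules; the geometries come from B3LYP-D3(BJ)/def2-SVP. This step's barrier reads 36.8 kcal/mol at M06-2X/def2-TZVP and 37.7 kcal/mol at ωB97M-V/def2-TZVP, a move by +0.9 kcal/mol. In its class, 30 steps computed alike, the same change comes to +1.1 kcal/mol in the median and to between +0.3 kcal/mol and +1.7 kcal/mol in eight of ten: this step lies inside that span. For a next step computed alike expect the barrier at ωB97M-V/def2-TZVP within 0.8 kcal/mol of its barrier at M06-2X/def2-TZVP plus the class's median: eight of ten or more of the counted steps lay inside. If nothing is added, this step's barrier at M06-2X/def2-TZVP is 0.9 kcal/mol off the one at ωB97M-V/def2-TZVP; the class's median added gives a sum of 37.9 kcal/mol, 0.2 kcal/mol away: within the allowance. The 30 steps counted include this step.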